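The forecaster could see the drawn reaction and the list of bonds that change, and it could see no computed number. The reaction is this: `C[C@@:3](Oc1ccccc1)([N@H+:9]1C[C@@H](c2ccccc2O)[C@@H](CC(=O)O)[C@H]1C(=O)O)[O-:2].c1cc[nH:1][c:8](=[O:11])c1>>OC([C@H]1[N:9]([C@:3](C)([OH:2])Oc2ccccc2)C[C@@H](c2ccccc2O)[C@H]1CC(O)=O)=O.c1[c:8]([n:1]ccc1)[OH:11]`. The drawing shows a proton relay via 2-pyridone which converts a zwitterionic tetrahedral adduct into the neutral one.

What can be read off the drawing? In the reactant on the left, C3 bears a methyl group, a phenoxy oxygen, O2 with a negative charge, and N9 with a positive charge and H9. In the pyridone, N1 bears H1 and C8 carries O11. Two bonds must form, O2-H1 and H9-O11, and two must break, N9-H9 and N1-H1. Nothing on that drawing gives a height or a distance, so what could be argued from it?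

The forecaster reasoned that the separated charges on O2 and N9 should cost dearly and that neutralising them should release a great deal of energy. The forecaster judged the cost on the pyridone side to be small by comparison. It expected a strongly downhill step with an early saddle point. The electronic climb should be eroded further by zero-point and thermal corrections, and the forecaster guessed a free energy barrier from that. The forecaster pictured the alkoxide side running ahead of the other transfer. The forecaster expected the saddle point to be mainly the transfer of H9 from N9 to O11. H9 should sit nearer to N9 than to O11 there, because the step would be so strongly downhill. The N9-H9 bond should be stretched moderately, and the H9-O11 contact should remain long. The forecaster guessed a length for each of these two bonds.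

Before any of this can be tested, what has to be known is where the numbers come from. The origin of geometries and energies is OrbMol v2, which is a neural network potential. Gas-phase free energy (low modes after Grimme, 298 K, 1 atm) is meant, measured from the reactant-side minimum, if nothing else is said; at the reactant end the molecules lie together as one complex.

What do the two sides of the step come to? The computation returns a reaction energy of -4.3 kcal/mol from the first minimum to the last, where the products stay together as one complex. How high is the saddle point? Its energy yields a barrier that comes to 1.4 kcal/mol. The blind guess of 2.0 kcal/mol for the barrier lies 0.6 kcal/mol over the calculated value. The path began from one initial conformer.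

Which atom holds H1 at that saddle point? The reactant has an N1-H1 length of 1.05 Å at the reactant end. The saddle point shows N1-H1 at 1.31 Å at the saddle and O2-H1 at 1.19 Å at the transition state. The product has O2-H1 at 0.99 Å in the path's last minimum. Lengths alone leave open how much bonding each contact carries. The Wiberg bond orders stem from GFN2-xTB. The two contacts to H1 come with N1-H1 with a bond order of 0.40 at the saddle and O2-H1 with a bond order of 0.47.

The same questions apply to H9. The reactant has an N9-H9 separation of 1.04 Å at the reactant end, and the saddle point shows an N9-H9 length of 1.10 Å at the saddle. The guess of 1.18 Å for N9-H9 is 0.08 Å longer than the calculated value. Set beside the other bond that breaks, N9-H9 at the saddle, 1.10 Å, is shorter than N1-H1, 1.31 Å. For the bonding around H9, the optimised saddle point carries N9-H9 with a bond order of 0.68 in the transition structure and H9-O11 with a bond order of 0.20. The guess that the saddle point would be mainly the transfer of H9 does not hold, since the proton in mid-transfer there is H1.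

What of the heavy atoms that lose or take up these protons? Two of their bonds have numbers here, C3-O2 with a bond order of 1.15 and O11-C8 with a bond order of 1.38.

The remaining question is the distance between H9 and O11. The product has H9-O11 measuring 0.99 Å at the path's product end, and the saddle point has H9-O11 of length 1.47 Å at the transition state. The forecast of 1.40 Å for H9-O11 is 0.07 Å shorter than the calculated value. The potential approximates ωB97M-V in def2-TZVPD. To match DFT on like steps, the energy of the saddle point was lowered by three tenths of a kcal/mol.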